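A: The forecaster's first thought on seeing `N/[CH:6]=[C:8](\N)C[CH:7]=[O:1]` was that the product `N[CH:6]1[O:1][CH:7]2C[C:8]21N` should cost a great deal of energy to reach.

B: What do the drawn structures themselves say?

A: C8 carries an amino group and a methylene group, and that methylene group carries the aldehyde carbon C7. The C8-C7 bond forms and closes a ring of three carbons. The C6-O1 bond forms and closes a ring of four atoms with one oxygen in it. The two rings share the C8-C7 edge. C8-C6 drops to a single bond, and so does C7-O1.

B: And how did the argument run on from there?

A: The forecaster reasoned that two small rings closing at once, two pi bonds given up and the amino conjugation given up should all push the barrier up. It expected a step that runs strongly uphill. From that the forecaster inferred that the saddle point should lie close to the product, with both new bonds already short.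

B: Did it treat the two new bonds alike?

A: It did not. The forecaster reasoned that the amino groups should make the alkene the nucleophile and C7 the electrophile. It expected C8-C7 to be the shorter contact at the saddle point, since the forecaster thought of C8 as held one methylene group away from C7. O1 was thought to close onto C6 with some delay, so it guessed a longer distance there.

B: Good. Geometry before energy, then. Where do the four reacting atoms stand at the saddle point?

A: They form a ring of four atoms, and the calculation gives 1.61 Å for C8-C7 and 2.18 Å for C6-O1 at the transition state. For reference, the finished bicycle has C8-C7 measuring 1.50 Å at the product end of the path and C6-O1 measuring 1.49 Å.

B: Lengths are one measure. What about the bonding itself?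

A: A word on the terms: by bond order is meant the Wiberg bond order in the IAO basis, by charge the IAO charge, at B3LYP-D3(BJ)/def2-SVP. On that measure the calculation finds that C8-C7 has made 75% of its change in bond order at the transition state, while C6-O1 has made 26% of its change in bond order.

B: And the two old pi bonds?

A: The calculation gives a bond order of 1.05 for C8-C6 and a bond order of 1.22 for C7-O1.

B: The forecaster pictured a polar saddle point. Where does the charge go?

A: Oxygen is the place to look. The calculation starts with a charge of -0.38 e on O1 at the reactant end of the path and arrives at a charge of -0.68 e on O1 at the transition state. On the carbon that oxygen will bind, it gives a charge of -0.06 e on C6 at the reactant end of the path and then a charge of 0.17 e on C6 at the transition state.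

B: Is there any pause along the way?

A: According to the calculation, along the path the bonds change in one stage. The saddle point has a single imaginary frequency of 749i cm-1, and within that motion C6-O1 makes up 54% of the stretching of the two forming bonds in the imaginary mode.

B: Now the energies. Under which convention?

A: For everything that comes now, the level is ωB97M-V/def2-TZVP//B3LYP-D3(BJ)/def2-SVP in the gas phase and the energies are given in electronic energy, unless something else is named; a barrier is counted from the minimum at the reactant end of the path. The calculation gives a reaction energy of 28.6 kcal/mol in electronic energy between the minima at the two ends of the path at ωB97M-V/def2-TZVP//B3LYP-D3(BJ)/def2-SVP in the gas phase.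

B: And the climb to the saddle point?

A: The calculation gives a barrier of 53.2 kcal/mol in electronic energy above the minimum at the reactant end of the path at ωB97M-V/def2-TZVP//B3LYP-D3(BJ)/def2-SVP in the gas phase.

B: Then take the guesses one at a time. The height?

A: On the height, the blind forecast of 48.0 kcal/mol for the barrier in electronic energy above the minimum at the reactant end of the path at ωB97M-V/def2-TZVP//B3LYP-D3(BJ)/def2-SVP in the gas phase came out 5.2 kcal/mol too low.

B: The carbon-carbon contact?

A: For that distance, the blind forecast of 1.95 Å for C8-C7 at the transition state came out 0.34 Å too long.

B: The contact to oxygen?

A: There the forecast of 2.05 Å for C6-O1 came out 0.13 Å too short, which counts as a hit.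

B: That leaves the place of the saddle point on the path.

A: The calculation finds that on average the two forming bonds stand at 50% of their change in bond order, and the blind forecast that the transition state would be late does not hold: the saddle point is central.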